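Look at what sits on the reacting carbons before you think about any energy. The diene `[CH2:6]=[CH:8]/[CH:7]=[CH:5]\Cl` has a chlorine on C5, at one end of its chain of four carbons, and its other end, C6, is a bare methylene. The alkene `[CH2:1]=[C:9](CO)C(=O)OC` also has two different ends: C1 is a bare methylene, and C9 carries an ester group and a hydroxymethyl group.

How can these two molecules meet? Each end of the diene must bond to one end of the alkene, and there are two ways to pair them. In the ortho pairing, C6-C1 and C5-C9 form: `Cl/[CH:5]=[CH:7]\[CH:8]=[CH2:6].COC(=O)[C:9](CO)=[CH2:1]>>COC(=O)[C@@:9]1(CO)[C@@H:5](Cl)[CH:7]=[CH:8][CH2:6][CH2:1]1`. In the meta pairing, C6-C9 and C5-C1 form: `Cl/[CH:5]=[CH:7]\[CH:8]=[CH2:6].COC(=O)[C:9](CO)=[CH2:1]>>COC(=O)[C@:9]1(CO)[CH2:6][CH:8]=[CH:7][C@H:5](Cl)[CH2:1]1`. Either way a ring of six atoms closes, C8-C7 rises to a double bond, and C6-C8, C7-C5 and C1-C9 drop to single bonds. Each pairing also goes by two names, endo and exo, with the same bonds changing. That gives you four paths. The exo ortho path leads to `COC(=O)[C@]1(CO)CCC=C[C@@H]1Cl`, the exo meta path to `COC(=O)[C@]1(CO)CC=C[C@H](Cl)C1`, the endo meta path to `COC(=O)[C@@]1(CO)CC=C[C@H](Cl)C1` and the endo ortho path to `COC(=O)[C@]1(CO)CCC=C[C@H]1Cl`.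

What would you guess from the structures alone? The forecaster reasoned that the chlorine on C5 would make C6 the most nucleophilic carbon of the diene. It reasoned that the ester group on C9 would make C1 the most electrophilic carbon of the alkene. The forecaster expected that the best match would join C6 to C1 and C5 to C9, the ortho arrangement. The forecaster thought that the chlorine would pay a price beside the two groups on C9, and it judged that this price would be too small to overturn the match. The forecaster expected that both ortho paths would lie below both meta paths. The forecaster reasoned that the ester group would gain more in the endo position than the hydroxymethyl group would. The forecaster expected that each endo path would lie below its exo partner.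

What follows is electronic energy at ωB97M-V/def2-TZVP on geometries from B3LYP-D3(BJ)/def2-SVP in the gas phase wherever nothing else is named, with each barrier counted from the separated molecules. On the four barriers, the blind forecast that the barriers would rise in the order the endo ortho path, the exo ortho path, the endo meta path and the exo meta path holds as far as the calculation tells them apart: in rising order of the barrier in electronic energy above the separated molecules at ωB97M-V/def2-TZVP//B3LYP-D3(BJ)/def2-SVP in the gas phase: the endo meta path, 23.9 kcal/mol, and the endo ortho path, 24.4 kcal/mol, and the exo ortho path, 24.8 kcal/mol, about the same; the exo meta path, 25.9 kcal/mol.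

How far have the new bonds come at each saddle point? By bond order is meant the Wiberg bond order in the IAO basis, at B3LYP-D3(BJ)/def2-SVP. Start with the exo ortho path, whose new bonds are C6-C1 and C5-C9. C6-C1 has covered 47% of the way to its product bond order at the transition state of the exo ortho path, and C5-C9 has covered 24% of the way to its product bond order. On average the two forming bonds stand at 36% of their change in bond order. This saddle point has a synchronicity of 0.67 at the transition state of the exo ortho path.

Now the exo meta path, with C6-C9 and C5-C1 as its new bonds. C6-C9 has covered 27% of the way to its product bond order at the transition state of the exo meta path, and C5-C1 has covered 40% of the way to its product bond order. On average the two forming bonds stand at 34% of their change in bond order. Here you find a synchronicity of 0.81 at the transition state of the exo meta path.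

The endo meta path has the same two new bonds. C6-C9 has covered 25% of the way to its product bond order at the transition state of the endo meta path, and C5-C1 has covered 44% of the way to its product bond order. On average the two forming bonds stand at 35% of their change in bond order. Its saddle point has a synchronicity of 0.73 at the transition state of the endo meta path.

The endo ortho path returns to C6-C1 and C5-C9. C6-C1 has covered 46% of the way to its product bond order at the transition state of the endo ortho path, and C5-C9 has covered 25% of the way to its product bond order. On average the two forming bonds stand at 36% of their change in bond order. You read off a synchronicity of 0.71 at the transition state of the endo ortho path.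

Where do these saddle points stand on their paths? The transition state is early in all four paths.

Now set the barriers side by side. The series spans a range of 2.0 kcal/mol between the lowest and the highest value of the barrier in electronic energy above the separated molecules at ωB97M-V/def2-TZVP//B3LYP-D3(BJ)/def2-SVP in the gas phase in the series. Take the two endo paths. The barrier in electronic energy above the separated molecules at ωB97M-V/def2-TZVP//B3LYP-D3(BJ)/def2-SVP in the gas phase of the endo ortho path and that of the endo meta path lie 0.5 kcal/mol apart, which counts as about the same. The endo meta path and the endo ortho path lie too close to name a winner. What about the two exo paths? The barrier in electronic energy above the separated molecules at ωB97M-V/def2-TZVP//B3LYP-D3(BJ)/def2-SVP in the gas phase of the exo ortho path and that of the endo meta path lie 0.9 kcal/mol apart, which counts as about the same. For the remaining pair, the barrier in electronic energy above the separated molecules at ωB97M-V/def2-TZVP//B3LYP-D3(BJ)/def2-SVP in the gas phase of the exo meta path lies 2.0 kcal/mol above that of the endo meta path.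

And where do the paths end? The exo ortho path has a reaction energy of -45.7 kcal/mol in electronic energy between the separate, relaxed molecules of the two sides at ωB97M-V/def2-TZVP//B3LYP-D3(BJ)/def2-SVP in the gas phase on the exo ortho path. The exo meta path has a reaction energy of -47.4 kcal/mol in electronic energy between the separate, relaxed molecules of the two sides at ωB97M-V/def2-TZVP//B3LYP-D3(BJ)/def2-SVP in the gas phase on the exo meta path. The endo meta path has a reaction energy of -46.4 kcal/mol in electronic energy between the separate, relaxed molecules of the two sides at ωB97M-V/def2-TZVP//B3LYP-D3(BJ)/def2-SVP in the gas phase on the endo meta path. The endo ortho path has a reaction energy of -45.8 kcal/mol in electronic energy between the separate, relaxed molecules of the two sides at ωB97M-V/def2-TZVP//B3LYP-D3(BJ)/def2-SVP in the gas phase on the endo ortho path.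

Here are the same four paths once more, each with a second barrier for you to compare. The exo ortho path comes to a barrier on the exo ortho path of 14.8 kcal/mol in electronic energy above the separated molecules at B3LYP-D3(BJ)/def2-SVP in the gas phase. The exo meta path comes to a barrier on the exo meta path of 19.0 kcal/mol in electronic energy above the separated molecules at B3LYP-D3(BJ)/def2-SVP in the gas phase. The endo meta path comes to a barrier on the endo meta path of 14.5 kcal/mol in electronic energy above the separated molecules at B3LYP-D3(BJ)/def2-SVP in the gas phase. The endo ortho path comes to a barrier on the endo ortho path of 16.7 kcal/mol in electronic energy above the separated molecules at B3LYP-D3(BJ)/def2-SVP in the gas phase.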